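`N[CH:7](N)[NH:3][CH:9]=O`

Notes to self, formaldehyde loss step. The ring in which the bonds change has four atoms at the saddle point: C7, H7, C9 and N3. Reading it off the drawn reactant `N[CH:7](N)[NH:3][CH:9]=O`: C7 carries two amino groups, the hydrogen H7, and N3; N3 in turn carries the formyl carbon C9. The whole step is `N[CH:7](N)[NH:3][CH:9]=O>>N[C:7](N)=[NH:3].O=[CH2:9]`.

What has to happen, bond by bond. C7-H7 breaks. C9-H7 forms, so the hydrogen ends up on the formyl carbon. N3-C9 breaks, which cuts the formyl unit free of the nitrogen. C7-N3 rises to a double bond. One molecule goes in and two come out: `[NH:3]=[C:7](N)N`, where C7 now holds three nitrogens and no hydrogen, and `[CH2:9]=O`, where C9 holds the former H7 next to the hydrogen it already had. Counting for my own check: one bond forms, two bonds break, one changes its order.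

The saddle point and the minima on both sides were optimised at B3LYP-D3(BJ)/def2-SVP in the gas phase. Every other level below is a single point on those structures, nothing reoptimised.

Questions I want answered. How high is the barrier at the geometry's own level? What does the dispersion term do to it? What do the two levels with the other basis set give for the same saddle point? And what is the reaction energy at each?

Convention before any number: barriers are counted from the minimum at the reactant end of the path; unless something else is named they are given in electronic energy, in the gas phase, at B3LYP-D3(BJ)/def2-SVP.

Starting with the geometry's own level, the hydrogen shift across the ring costs a barrier of 55.4 kcal/mol in electronic energy above the minimum at the reactant end of the path at B3LYP-D3(BJ)/def2-SVP in the gas phase. The two product fragments lie at a reaction energy of 16.9 kcal/mol in electronic energy between the minima at the two ends of the path at B3LYP-D3(BJ)/def2-SVP in the gas phase.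

Next, the same level with the dispersion term taken out. That single point has a barrier of 56.2 kcal/mol in electronic energy above the minimum at the reactant end of the path at B3LYP/def2-SVP//B3LYP-D3(BJ)/def2-SVP in the gas phase. On the term itself: at B3LYP-D3(BJ)/def2-SVP, in electronic energy, the D3(BJ) dispersion term moves the barrier, counted from the minimum at the reactant end of the path, by 0.8 kcal/mol, which counts as about the same. For reactant to products I get a reaction energy of 17.3 kcal/mol in electronic energy between the minima at the two ends of the path at B3LYP/def2-SVP//B3LYP-D3(BJ)/def2-SVP in the gas phase.

Now the first of the two remaining levels. Here the calculation finds a barrier of 59.2 kcal/mol in electronic energy above the minimum at the reactant end of the path at M06-2X/def2-TZVP//B3LYP-D3(BJ)/def2-SVP in the gas phase. Against the geometry's own level: in electronic energy in the gas phase, the change from B3LYP-D3(BJ)/def2-SVP to M06-2X/def2-TZVP//B3LYP-D3(BJ)/def2-SVP raises the barrier, counted from the minimum at the reactant end of the path, by 3.7 kcal/mol. The ends of the path are separated by a reaction energy of 17.2 kcal/mol in electronic energy between the minima at the two ends of the path at M06-2X/def2-TZVP//B3LYP-D3(BJ)/def2-SVP in the gas phase.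

Then the final level. The computed result is a barrier of 58.6 kcal/mol in electronic energy above the minimum at the reactant end of the path at ωB97M-V/def2-TZVP//B3LYP-D3(BJ)/def2-SVP in the gas phase. Between the two ends of the path it has a reaction energy of 17.2 kcal/mol in electronic energy between the minima at the two ends of the path at ωB97M-V/def2-TZVP//B3LYP-D3(BJ)/def2-SVP in the gas phase. As for the shift, in electronic energy in the gas phase, the change from B3LYP-D3(BJ)/def2-SVP to ωB97M-V/def2-TZVP//B3LYP-D3(BJ)/def2-SVP raises the barrier, counted from the minimum at the reactant end of the path, by 3.1 kcal/mol.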